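`CC(C)Oc1ccc(/[C:3](=[N:5]\C)[N:9]=[N+:6]=[N-:7])cc1`

Three groups stand on C3, the carbon at the centre of this reaction: a benzene ring, the nitrogen N5 and the nitrogen N9. N5 is joined to C3 by a double bond and carries a methyl group; N9 is joined to C3 by a single bond and is the attached end of an azide chain, N9, N6, N7, drawn with double bonds throughout, a formal positive charge on N6 and a formal negative charge on N7. The benzene ring holds a second substituent, an isopropoxy group bound through its oxygen, in the para position relative to C3. Neither the ring nor the isopropoxy group carries a reacting atom, and the methyl group stands on a reacting atom while its own bonds stay as drawn. The reactant in full is `CC(C)Oc1ccc(/[C:3](=[N:5]\C)[N:9]=[N+:6]=[N-:7])cc1`.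

The reaction joins the two ends of the chain of atoms that runs N5, C3, N9, N6, N7. N5-N7 forms, and this is the one new bond between atoms that stand apart in the reactant. In the same step, C3-N9 gains double-bond character, and N5-C3 and N9-N6 each drop to a single bond. No bond breaks as drawn, and the product, `CC(C)Oc1ccc(-[c:3]2[n:5](C)[n:7][n:6][n:9]2)cc1`, is an isomer of the reactant.

The product has a five-membered ring made of one carbon and four nitrogen atoms, a tetrazole, and its drawing carries no formal charges. Each group keeps its place: the methyl group stays on N5, now a ring atom between C3 and N7. The benzene ring stays on C3, the single carbon of the new ring, and the isopropoxy group stays at the para position of that benzene ring. Around the new ring the atoms read C3, N5, N7, N6, N9, and back to C3.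

For this reaction's class there is a card, counted over 32 reactions that we computed ourselves; as drawn, each is an azide-tetrazole ring closure, and each has a path that joins its two ends; all of them start from an N-methylbenzimidoyl azide with a group in the para position. The level is ωB97M-V/def2-TZVP//B3LYP-D3(BJ)/def2-SVP in the gas phase, the energies are electronic, and a barrier counts from the minimum at the reactant end of the path. Eight of ten barriers of the card lie between 13.7 kcal/mol and 13.9 kcal/mol; the median is 13.8 kcal/mol. How far such an estimate carries, the members show: left out in turn and given the median of the others, they are missed by 0.1 kcal/mol on the mean; for 100% of them the estimate lies within two kcal/mol. Left out in its turn, this reaction is given 13.8 kcal/mol. The calculation gives a barrier of 13.6 kcal/mol. Against the card's middle eight tenths this barrier lies at the span's lower edge. At 0.2 kcal/mol too high, the estimate's miss is about as large as the card's mean error of 0.1 kcal/mol. At the saddle point, N5-N7 measures 2.19 Å to 2.20 Å in eight of ten of the card's reactions, 2.20 Å by the card's estimate and 2.20 Å in the calculation. By how far its bonds have changed, this is an early transition state.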